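Notes on one molecule with four ways out. Start from the drawing: `COC(=O)O[c:12]1[c:8]([O:11][CH2:5][CH:4]=[CH2:7])[cH:6][cH:3][cH:9][cH:10]1`. The ring has six carbons. C8 carries O11, and O11 carries the allyl chain, with C5 as the methylene on oxygen, C4 as the middle carbon and C7 as the terminal alkene carbon. C8 has two ring neighbours. C6 bears a hydrogen, and C12 bears the methyl carbonate group through its oxygen.

On all four paths O11-C5 breaks and C7 forms one new bond to the ring. Paths 1 and 2 close C6-C7, as in `COC(=O)Oc1c[cH:9][cH:3][cH:6][c:8]1[O:11][CH2:5][CH:4]=[CH2:7]>>COC(=O)OC1=C[CH:9]=[CH:3][C@H:6]([CH2:7][CH:4]=[CH2:5])[C:8]1=[O:11]`. Paths 3 and 4 close C12-C7, as in `COC(=O)O[c:12]1[c:8]([O:11][CH2:5][CH:4]=[CH2:7])[cH:6][cH:3][cH:9][cH:10]1>>COC(=O)O[C@@:12]1([CH2:7][CH:4]=[CH2:5])[C:8](=[O:11])[CH:6]=[CH:3][CH:9]=[CH:10]1`. On every path C8-O11 gains double-bond character, C5-C4 gains double-bond character and C4-C7 drops to a single bond. Each product is a ring ketone at C8 with two ring double bonds. The ring carbon that took C7 keeps its hydrogen on paths 1 and 2, and it keeps the carbonate oxygen on paths 3 and 4. The products with opposite configurations at that new centre are mirror images, and each path gives both, so the configuration drawn is arbitrary. The transition state is a chair on paths 1 and 3 and a boat on paths 2 and 4.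

The forecaster reasoned that attack at C6 would be easier than attack at C12. It expected the new bond at C12 to make a quaternary carbon next to the forming carbonyl. It thought that the carbonate oxygen would give little electronic help there. The forecaster argued that a boat would eclipse the allyl carbons against the ring atoms and would bring C4 over the ring. It judged that this boat penalty would exceed the penalty for attacking the substituted carbon. The forecaster expected that path 4 would suffer both penalties at once. The forecaster expected that the barriers would rise in the order path 1, path 3, path 2, path 4.

The level is ωB97M-V/def2-TZVP//B3LYP-D3(BJ)/def2-SVP in the gas phase, the energies are given in electronic energy and a barrier is counted from the reactant at its lowest located minimum, unless something else is named. On the ordering of the four paths, the blind forecast that the barriers would rise in the order path 1, path 3, path 2 and path 4 holds as far as the calculation tells them apart: in rising order of the barrier in electronic energy above the reactant at its lowest located minimum at ωB97M-V/def2-TZVP//B3LYP-D3(BJ)/def2-SVP in the gas phase: path 1, 38.8 kcal/mol; path 3, 42.2 kcal/mol, and path 2, 43.0 kcal/mol, about the same; path 4, 45.1 kcal/mol.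

Path 1 is favoured over path 3, of the paths computed, and the barrier in electronic energy above the reactant at its lowest located minimum at ωB97M-V/def2-TZVP//B3LYP-D3(BJ)/def2-SVP in the gas phase of path 1 lies 3.4 kcal/mol below that of path 3. Set beside the boat on path 2, the barrier in electronic energy above the reactant at its lowest located minimum at ωB97M-V/def2-TZVP//B3LYP-D3(BJ)/def2-SVP in the gas phase of path 1 lies 4.2 kcal/mol below that of path 2. Set beside path 4, the barrier in electronic energy above the reactant at its lowest located minimum at ωB97M-V/def2-TZVP//B3LYP-D3(BJ)/def2-SVP in the gas phase of path 1 lies 6.3 kcal/mol below that of path 4.

Next question: what do the saddle points look like? By bond order is meant the Wiberg bond order in the IAO basis, by charge the IAO charge, at B3LYP-D3(BJ)/def2-SVP. The transition state is central in all four paths.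

Take path 1, the chair closing C6-C7. The two forming and breaking bonds have made 54% of their change in bond order on average at the transition state of path 1. At the transition state of path 1, C6-C7 is less advanced than O11-C5, with a synchronicity of 0.68 at the transition state of path 1.

On to path 2, the boat closing C6-C7. The two forming and breaking bonds have made 56% of their change in bond order on average at the transition state of path 2. At the transition state of path 2, C6-C7 is less advanced than O11-C5, with a synchronicity of 0.64 at the transition state of path 2.

Now path 3, the chair closing C12-C7. The two forming and breaking bonds have made 57% of their change in bond order on average at the transition state of path 3. At the transition state of path 3, C12-C7 is less advanced than O11-C5, with a synchronicity of 0.64 at the transition state of path 3.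

Path 4 is the boat closing C12-C7. The two forming and breaking bonds have made 60% of their change in bond order on average at the transition state of path 4. At the transition state of path 4, O11-C5 is further along than C12-C7, with a synchronicity of 0.59 at the transition state of path 4.

Then the ring carbon that takes C7. The C6 pair appears as C6 with a charge of -0.16 e at the transition state of path 1 and as C6 with a charge of -0.17 e at the transition state of path 2. The C12 pair appears as C12 with a charge of 0.17 e at the transition state of path 3 and as C12 with a charge of 0.17 e at the transition state of path 4.

Last, the products: in rising order of the reaction energy in electronic energy between the reactant and the product, each at its lowest located minimum at ωB97M-V/def2-TZVP//B3LYP-D3(BJ)/def2-SVP in the gas phase: path 1, 8.6 kcal/mol, and path 2, 8.6 kcal/mol, and path 3, 8.9 kcal/mol, and path 4, 8.9 kcal/mol, about the same.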